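As drawn, the two cases share one diene, `CC[c:1]1[cH:8][cH:3][cH:7]o1`, which has an ethyl group on C1 and hydrogens on C7, C3 and C8, and they differ in the aldehyde that meets it. The first case is the reaction `CC[c:1]1o[cH:7][cH:3][cH:8]1.Clc1ccccc1[CH:2]=[O:9]>>CC[C@:1]12O[C@H:7]([CH:3]=[CH:8]1)[O:9][C@H:2]2c1ccccc1Cl`, and the second is `CC[c:1]1o[cH:7][cH:3][cH:8]1.COC(OC)[CH:2]=[O:9]>>CC[C@:1]12O[C@H:7]([CH:3]=[CH:8]1)[O:9][C@H:2]2C(OC)OC`. In the aldehyde `[O:9]=[CH:2]c1ccccc1Cl`, the carbonyl carbon C2 carries a 2-chlorophenyl group, and in `COC([CH:2]=[O:9])OC` it carries a dimethoxymethyl group. The one change therefore sits directly on a reacting atom. Two bonds form: C1-C2 joins the ethyl-bearing furan carbon to the carbonyl carbon, and C7-O9 joins the carbonyl oxygen to the furan carbon on the other side of the ring oxygen. C2-O9, C1-C8 and C3-C7 drop to single bonds, and C8-C3 rises to a double bond.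

The forecaster pictured C1 attacking C2 as a nucleophile, and it reasoned that the barrier should follow the electrophilicity of C2. The forecaster expected the 2-chlorophenyl group to conjugate with the carbonyl and to give up part of that delocalisation as C2 rehybridised. That ring should also have to turn out of plane. The dimethoxymethyl group would offer no conjugation to lose, and its two oxygen atoms should pull electron density from C2. The forecaster concluded that the dimethoxymethyl member would have the lower barrier, and that the gap could be put in figures.

Unless the sentence names something else, read every energy as electronic energy at ωB97M-V/def2-TZVP on geometries from B3LYP-D3(BJ)/def2-SVP in the gas phase and every barrier as measured from the separated molecules. The members are compared by their exo transition states, and the endo ones are left out. On the order of the two members, the blind forecast that the dimethoxymethyl member would have the lower barrier holds: the barrier in electronic energy above the separated molecules at ωB97M-V/def2-TZVP//B3LYP-D3(BJ)/def2-SVP in the gas phase for the dimethoxymethyl member, 21.0 kcal/mol, is lower than that for the 2-chlorophenyl member, 22.2 kcal/mol. The blind forecast of 3.0 kcal/mol for the gap by which the dimethoxymethyl member would lie below the other, both barriers taken in electronic energy above the separated molecules at ωB97M-V/def2-TZVP//B3LYP-D3(BJ)/def2-SVP in the gas phase, came out 1.8 kcal/mol too large, which counts as a hit. In the calculation, the barrier in electronic energy above the separated molecules at ωB97M-V/def2-TZVP//B3LYP-D3(BJ)/def2-SVP in the gas phase of the dimethoxymethyl member lies 1.2 kcal/mol below that of the 2-chlorophenyl member.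

Each member's transition state comes next. The bond orders are of Wiberg's kind, in the IAO basis and the charges are IAO charges, at B3LYP-D3(BJ)/def2-SVP. The varied group stands on C2. The bond to ask about next is therefore the one that C2 makes with the furan. At the saddle point, C1-C2 at the transition state of the 2-chlorophenyl member, 1.97 Å, is longer than that bond at the transition state of the dimethoxymethyl member, 1.91 Å. O9 is the other end of the carbonyl, and its partner on the furan is C7. For the bond between them, C7-O9 at the transition state of the dimethoxymethyl member, 2.00 Å, is longer than that bond at the transition state of the 2-chlorophenyl member, 1.87 Å. Along the path, the transition state is central in both members. On the reacting atoms, the charge on O9 at the transition state of the 2-chlorophenyl member, -0.46 e, is more positive than that at the transition state of the dimethoxymethyl member, -0.49 e, and the two members are about the same in the charge on C1, the charge on C7 and the charge on C2, all at the transition state.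

The step ends at the products `CC[C@]12C=C[C@H](O[C@H]1c1ccccc1Cl)O2` and `CC[C@]12C=C[C@H](O[C@H]1C(OC)OC)O2`. For these end points, the reaction energy in electronic energy between the separate, relaxed molecules of the two sides at ωB97M-V/def2-TZVP//B3LYP-D3(BJ)/def2-SVP in the gas phase for the 2-chlorophenyl member, 0.4 kcal/mol, is higher than that for the dimethoxymethyl member, -2.3 kcal/mol. For comparison, the barrier in electronic energy above the separated molecules at B3LYP-D3(BJ)/def2-SVP in the gas phase for the 2-chlorophenyl member, 21.4 kcal/mol, is higher than that for the dimethoxymethyl member, 19.3 kcal/mol.

Which distance at the transition state goes with the lower barrier in this pair?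

In this pair the lower barrier in electronic energy above the separated molecules at ωB97M-V/def2-TZVP//B3LYP-D3(BJ)/def2-SVP in the gas phase goes with the shorter C1-C2 distance at the transition state.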